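`CC(C)/[CH:9]=[S+:2]/[O-:4].C/[CH:6]=[CH:1]/C(F)(F)F`

The ring in which the bonds change holds five atoms at the saddle point, C9, S2, O4, C6 and C1, in the reaction `CC(C)/[CH:9]=[S+:2]/[O-:4].C/[CH:6]=[CH:1]/C(F)(F)F>>CC(C)[C@H:9]1[S:2][O:4][C@@H:6](C)[C@@H:1]1C(F)(F)F`. The step drawn here, read from left to right, is a 1,3-dipolar cycloaddition of a sulfine (a thiocarbonyl oxide) to an alkene. Take the left side of the arrow atom by atom. The sulfine supplies three of the ring atoms in a row. C9 is a carbon with one hydrogen and an isopropyl group, and it carries a double bond to S2. S2 in turn is bonded to O4, and the drawing puts a formal plus charge on S2 and a formal minus charge on O4. Neither S2 nor O4 carries any other group. The alkene supplies the remaining two ring atoms, C6 and C1, joined by a double bond. Each of these carbons bears one hydrogen. C6 also bears a methyl group and C1 a trifluoromethyl group, and the drawing has those two groups trans across the double bond.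

Now go to the right side. Two bonds form between the two molecules. C9-C1 forms, joining the carbon end of the sulfine to the alkene carbon that holds the trifluoromethyl group. O4-C6 forms, joining the oxygen end of the sulfine to the alkene carbon that holds the methyl group. C9-S2 drops to a single bond, and C1-C6 drops to a single bond. S2-O4 is drawn as a single bond on both sides of the arrow. The drawn product carries no formal charges, and S2 stands in it between C9 and O4.

Read round the closed ring of the product and the atoms come in the sequence C9, S2, O4, C6, C1, and back to C9. The isopropyl group and the trifluoromethyl group sit on neighbouring ring carbons, C9 and C1, and the methyl group sits on C6, the ring carbon attached to O4. C9, C6 and C1 are each drawn with a defined configuration in the product, which makes three stereocentres from this one step. Those are the structures and bonds of the path that the calculation followed from the saddle point down to both ends.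

Counted from the complex of the two partners, the energies are electronic, at B3LYP-D3(BJ)/def2-SVP in the gas phase; how far a bond has come is measured by the share made of its change in Wiberg bond order from end to end of the path. The barrier comes to 16.1 kcal/mol, the reaction energy to -35.7 kcal/mol. At the saddle point C9-C1 measures 2.28 Å (bond order 0.35) and O4-C6 measures 2.12 Å (bond order 0.33). 35%: so far, on the mean, the two forming bonds have come at the saddle point; over 299 steps of the class, computed alike, the median is 37%, and the middle eight tenths run from 33% to 39%: this step lies inside that span. Of these steps the half with a reaction energy of -30.6 kcal/mol or under has its saddle points at a median of 36%, the other half at 38%: in this class the bonds have come less far at the saddle points of the more downhill steps; this step is of the more downhill half. Three classes computed alike, in the order of their median reaction energies, each with that median and with the median of how far the bonds have come at its saddle points: a 1,3-dipolar cycloaddition of an azomethine ylide to an alkene, 258 steps: -43.0 kcal/mol, 27%; this step's class, 299 steps: -30.6 kcal/mol, 37%; a 1,3-dipolar cycloaddition of nitrous oxide to an alkene, 71 steps: +0.9 kcal/mol, 42%. In this step's class the bonds have come within 4 points of the class's median in eight of ten or more of the steps: so much to allow for on a next step of the class; less far the more downhill that next step is. Oxidised sulfur needs a larger basis than def2-SVP. With the geometries unchanged, a better level, ωB97M-V/def2-TZVP, gives this step a barrier of 23.6 kcal/mol and a reaction energy of -30.6 kcal/mol. At ωB97M-V/def2-TZVP the median reaction energy for this step's class would be about -27 kcal/mol in place of -30.6 kcal/mol. At ωB97M-V/def2-TZVP the median reaction energy for the 1,3-dipolar cycloaddition of an azomethine ylide to an alkene would be about -52 kcal/mol in place of -43.0 kcal/mol. At ωB97M-V/def2-TZVP the median reaction energy for the 1,3-dipolar cycloaddition of nitrous oxide to an alkene would be about -5 kcal/mol in place of +0.9 kcal/mol, so over half of the steps counted for it are downhill, not uphill.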